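At the reactant end of the path stands `[H]/N=[C:9](\N)[C:7](=C)[N:2]=[O:6]`. The carbon C9 carries an imine nitrogen and an amino group, and it is bonded to C7. C7 in turn holds a terminal methylene group through a double bond and the nitroso nitrogen N2, which is doubly bonded to O6.

The product is `[H]/N=[C:9](\N)[N+:2]([O-:6])=[C:7]=C`. Here C9 sits on N2. C7 has kept its methylene group and is now drawn with double bonds on both sides. N2 bears a formal positive charge and O6 a formal negative one. The whole change is `[H]/N=[C:9](\N)[C:7](=C)[N:2]=[O:6]>>[H]/N=[C:9](\N)[N+:2]([O-:6])=[C:7]=C`.

Which bonds have to change for this? C9-N2 forms and C9-C7 breaks, so the amidine carbon moves from C7 to the neighbouring atom N2. As drawn, N2-O6 drops to a single bond and C7-N2 rises to a double bond. The three atoms C9, C7 and N2 make up a ring at the transition state, while O6 stays outside it, and N2-O6 is the changing bond that lies outside the ring.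

Three questions are open. How does the migrating carbon stand between its old and its new partner along the way? Where on the path does the transition state come? How high is the barrier?

Two conventions are needed to follow the path. For the energies, the level is B3LYP-D3(BJ)/def2-SVP in the gas phase and the energies are given in electronic energy, unless something else is named; a barrier is counted from the minimum at the reactant end of the path. For the bonds, the bond orders are of Wiberg's kind, in the IAO basis.

The thing to look at on the climb is C9 and its two distances, one to C7 and one to N2. In the calculation, at 26% of the stretch of the path in which the bonds change the electronic energy at B3LYP-D3(BJ)/def2-SVP in the gas phase is 52.0 kcal/mol above the minimum at the reactant end of the path, with C9-N2 at 2.09 Å (bond order 0.13), C9-C7 at 1.85 Å (0.64).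

Where does the top of the path lie? According to the computed path, the transition state comes at 48% of the stretch of the path in which the bonds change. There too the two bonds of C9 are the thing to read, and at 48% of the stretch of the path in which the bonds change the electronic energy at B3LYP-D3(BJ)/def2-SVP in the gas phase is 64.8 kcal/mol above the minimum at the reactant end of the path, with C9-N2 at 1.97 Å (bond order 0.32), C9-C7 at 2.07 Å (0.31).

Do the bond changes come in separate episodes or in a single one? Here along the path the bonds change in one stage. At the top itself, at the transition state, C9-N2 is less advanced than C9-C7.

How high is the barrier, then? The path's own maximum corresponds to a barrier of 64.8 kcal/mol in electronic energy above the minimum at the reactant end of the path at B3LYP-D3(BJ)/def2-SVP in the gas phase. A second energy on the same geometries gives a barrier of 66.3 kcal/mol in electronic energy above the minimum at the reactant end of the path at ωB97M-V/def2-TZVP//B3LYP-D3(BJ)/def2-SVP in the gas phase.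

What remains is the product side. The place to look is again C9: its contact with N2, and what is left of its tie to C7. Close to the end, at 99% of the stretch of the path in which the bonds change the electronic energy at B3LYP-D3(BJ)/def2-SVP in the gas phase is 32.4 kcal/mol above the minimum at the reactant end of the path, with C9-N2 at 1.59 Å (bond order 0.76), C9-C7 at 2.30 Å (0.01).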